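`Fc1c(F)c(F)c([N:9]=[N+:7]=[N-:1])c(F)c1F.CN(C)[C:2]#[N:6]`

Notes to self on this one. At the reactant end of the path stand two partners, each drawn with its bonds intact. One is an azide: a chain of three nitrogens, N9, N7 and N1, with N9 bonded to a benzene ring that carries five fluorines. N7 is the central atom with the formal plus charge, and N1 is the terminal atom with the formal minus charge. The other partner has a cyano group, C2 triple-bonded to N6, and C2 also bears a dimethylamino group.

Here is the reaction as drawn: `Fc1c(F)c(F)c([N:9]=[N+:7]=[N-:1])c(F)c1F.CN(C)[C:2]#[N:6]>>CN(C)[c:2]1[n:9](-c2c(F)c(F)c(F)c(F)c2F)[n:7][n:1][n:6]1`. As drawn, from left to right, this step is a 1,3-dipolar cycloaddition of an organic azide to a cyano group.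

Reading the right side, two bonds form: N9-C2 joins the ring-bearing nitrogen to the cyano carbon, and N1-N6 joins the terminal nitrogen to the cyano nitrogen. That closes a ring of five atoms, C2, N9, N7, N1 and N6: four nitrogens and one carbon. The fluorinated ring stays on N9 and the dimethylamino group stays on C2. Both new bonds run between the partners, while N9-N7, N7-N1 and C2-N6 each lie within one partner, and all three end up inside the new ring.

Open for now: where the top of the path lies, and in what order the two new bonds change. The conventions for these notes come next: unless the sentence names something else, read every energy as electronic energy at B3LYP-D3(BJ)/def2-SVP in the gas phase and every barrier as measured from the complex of the two partners. For the bonds, bond orders are Wiberg bond orders in the IAO basis.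

On the climb, the atoms to watch are N9 and C2 on one side of the new ring, N1 and N6 on the other. Along the path, the point at 24% of the stretch of the path in which the bonds change has an electronic energy at B3LYP-D3(BJ)/def2-SVP in the gas phase of 23.2 kcal/mol above the complex of the two partners, with 2.30 Å for N9-C2 (bond order 0.14), 2.03 Å for N1-N6 (0.29).

Where does the transition state lie? The transition state lies at 42% of the stretch of the path in which the bonds change. Which of the two new bonds has come further there? N1-N6 is further along than N9-C2 at the transition state. How high is that saddle point? The calculation finds a barrier of 26.7 kcal/mol at B3LYP-D3(BJ)/def2-SVP in the gas phase, in electronic energy, above the complex of the two partners. Beside it stands a barrier of 30.2 kcal/mol at ωB97M-V/def2-TZVP//B3LYP-D3(BJ)/def2-SVP in the gas phase, in electronic energy, above the complex of the two partners.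

Do N9-C2 and N1-N6 change together or one after the other? Along the path N9-C2 lags behind N1-N6. N1-N6 has made half of its change by 46% of the stretch of the path in which the bonds change, and N9-C2 has made half of its change by 68% of that stretch.

On the far side of the top, look again at N9-C2 and N1-N6. Here, the point at 96% of the stretch of the path in which the bonds change has an electronic energy at B3LYP-D3(BJ)/def2-SVP in the gas phase of 4.2 kcal/mol below the complex of the two partners, with 1.50 Å for N9-C2 (bond order 1.04), 1.36 Å for N1-N6 (1.24). The point at 96% of that stretch is not the path's end: its energy stands 19.0 kcal/mol above the minimum at the product end of the path. The step has a reaction energy of -23.2 kcal/mol at B3LYP-D3(BJ)/def2-SVP in the gas phase, in electronic energy, between the minima at the two ends of the path.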